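`CO[C:5]1=[CH:11][C@@H:1]2[C:9](=O)[O:2][C@H:4]1[C:3](OC)=[C:7]2C>>CO[c:5]1[cH:11][cH:1][c:7](C)[c:3](OC)[cH:4]1.O=[C:9]=[O:2]`

`CO[C:5]1=[CH:11][C@@H:1]2[C:9](=O)[O:2][C@H:4]1[C:3](C(F)(F)F)=[C:7]2C>>CO[c:5]1[cH:11][cH:1][c:7](C)[c:3](C(F)(F)F)[cH:4]1.O=[C:9]=[O:2]`

The two reactions drawn here belong to one class: read from left to right, each is a retro-Diels-Alder loss of carbon dioxide from the bicyclic adduct of a 2-pyrone and an alkyne.

The one change between the two structures is the group on C3: the methoxy member has a methoxy group there, and the trifluoromethyl member has a trifluoromethyl group there. The rest of the drawing is the same for both, so one description does for the pair.

Each starting material is a bicyclic lactone. C1 and C4 are the bridgeheads, each with one hydrogen, and three bridges of two atoms run between them. One bridge is C11 and C5, joined by a double bond, with a methoxy group on C5. Another is C7 and C3, also joined by a double bond, with a methyl group on C7. The third is the lactone bridge, C9 and O2, with C9 as the carbonyl carbon.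

Two bonds break, C1-C9 and C4-O2, and the whole lactone bridge leaves with its carbonyl oxygen. C3 stands on neither of these bonds. It is directly attached to C4, the bridgehead that gives up O2.

O2-C9 rises to a double bond. C1-C11, C1-C7, C5-C4 and C4-C3 gain double-bond character as the remaining carbons become a benzene ring, and C11-C5 and C7-C3 become bonds of that ring.

The products are carbon dioxide and a benzene ring carrying the methoxy group on C5, the methyl group on C7 and the varied group on C3.

Each structure is the one optimised in the gas phase, with the solvent model added by a single-point calculation; the barriers are given in electronic energy, all of them at B3LYP-D3(BJ)/def2-SVP; the zero of both barriers is the reactant at its lowest located minimum; at 1.0 kcal/mol or less a gap counts as too close to call.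

In the gas phase, the methoxy member has a barrier of 16.2 kcal/mol and the trifluoromethyl member one of 20.5 kcal/mol; the gap is 4.3 kcal/mol, and the lower barrier is the methoxy member's.

In a conductor-like polarizable continuum model of toluene the barrier is 15.3 kcal/mol for the methoxy member and 19.8 kcal/mol for the trifluoromethyl member; the gap is 4.5 kcal/mol, and the lower barrier is the methoxy member's.

The change from the gas phase to the conductor-like model of toluene moves the methoxy member's barrier by -0.9 kcal/mol and the trifluoromethyl member's by -0.7 kcal/mol; the gap between the two, counted as the trifluoromethyl member's barrier less the methoxy member's, changes from +4.3 kcal/mol to +4.5 kcal/mol, by 0.2 kcal/mol.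

With 329 pairs of 247 reactions of this class counted, by size, the median move is 0.5 kcal/mol for a barrier and 0.2 kcal/mol for a gap, and eight gaps of ten move by 0.4 kcal/mol or less; of the 129 pairs whose gap is called in the gas phase, the order in the conductor-like model of toluene is the same in 115, the reverse in none and too close to call in 14; this pair is among those counted.

When a further pair of the class is taken up, what the gap is in the gas phase serves as the estimate in the conductor-like model of toluene, and eight of ten stay within 0.4 kcal/mol of that; a single barrier is another matter: its median move, 0.5 kcal/mol, is at least twice the gap's, 0.2 kcal/mol; these numbers are on the change of medium alone, not on how true the continuum model is.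

For this pair the gap's move is 0.2 kcal/mol: within the 0.4 kcal/mol that covers eight cases of ten; the order of the two holds, with the methoxy member the lower in the gas phase as in the conductor-like model of toluene.

How often such an estimate holds was counted on some computed cases of the class; for further cases it may hold less often.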